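`COC(OC)[C:1]1([S@@:3](C)=[O:5])CC[CH2:6]1`

Let us start with what is drawn on the board. C1 is a carbon of a four-membered carbocycle, and it carries no hydrogen: one substituent is a dimethoxymethyl group, the other is the sulfur S3, which bears a methyl group and the oxygen O5. Next to C1 in the ring stands C6, and C6 carries H6. Here is the step we want to talk through: `COC(OC)[C:1]1([S@@:3](C)=[O:5])CC[CH2:6]1>>COC(OC)[C:1]1=[CH:6]CC1.C[S:3][OH:5]`.

As drawn, from left to right, this step is a sulfoxide syn elimination.

Reading the two sides, we count the changes. C1-S3 breaks. H6-C6 breaks. H6-O5 forms. C6-C1 rises to a double bond, and S3-O5 drops to a single bond. The sulfur leaves with its methyl group and with O5, which now holds the former H6, and the ring keeps its four carbons, with the dimethoxymethyl group on C1.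

We have a saddle point for this step, and its structure, like the minima on both sides, was optimised at B3LYP-D3(BJ)/def2-SVP. Every other level we bring in is a single point on those structures. Three questions go on the board. How high is the saddle point at the geometry's own level? What does each of the other levels do to that number, and in which direction? And what energy lies between the two sides of the reaction?

Energies are given in electronic energy at B3LYP-D3(BJ)/def2-SVP in the gas phase and a barrier is counted from the reactant at its lowest located minimum, unless something else is named.

We take the shifts before the barriers, beginning with the two levels that share the basis set of the geometry's own level, one functional after the other. Set against B3LYP-D3(BJ)/def2-SVP, PBE0-D3(BJ)/def2-SVP//B3LYP-D3(BJ)/def2-SVP raises the barrier, counted from the reactant at its lowest located minimum, by 2.1 kcal/mol; both barriers are in electronic energy in the gas phase. Next, set against B3LYP-D3(BJ)/def2-SVP, ωB97X-D/def2-SVP//B3LYP-D3(BJ)/def2-SVP raises the barrier, counted from the reactant at its lowest located minimum, by 5.0 kcal/mol; both barriers are in electronic energy in the gas phase. The remaining level has a basis set of its own, and here, set against B3LYP-D3(BJ)/def2-SVP, M06-2X/6-311+G(d,p)//B3LYP-D3(BJ)/def2-SVP raises the barrier, counted from the reactant at its lowest located minimum, by 5.8 kcal/mol; both barriers are in electronic energy in the gas phase.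

Now the barriers themselves, in the same order, with the geometry's own level at the head. The calculation gives the step a barrier that comes to 27.0 kcal/mol above the reactant at its lowest located minimum, in electronic energy at B3LYP-D3(BJ)/def2-SVP in the gas phase. Beside it stands a barrier that comes to 29.1 kcal/mol above the reactant at its lowest located minimum, in electronic energy at PBE0-D3(BJ)/def2-SVP//B3LYP-D3(BJ)/def2-SVP in the gas phase. Then comes a barrier that comes to 32.0 kcal/mol above the reactant at its lowest located minimum, in electronic energy at ωB97X-D/def2-SVP//B3LYP-D3(BJ)/def2-SVP in the gas phase. The fourth entry on the board is a barrier that comes to 32.8 kcal/mol above the reactant at its lowest located minimum, in electronic energy at M06-2X/6-311+G(d,p)//B3LYP-D3(BJ)/def2-SVP in the gas phase.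

That leaves the two sides of the reaction, `COC(OC)C1([S@@](C)=O)CCC1` on the left and `COC(OC)C1=CCC1` with `CSO` on the right, and we keep the same order of levels. The computed step has a reaction energy that comes to 19.7 kcal/mol between the separate, relaxed molecules of the two sides, in electronic energy at B3LYP-D3(BJ)/def2-SVP in the gas phase. Beside it we write a reaction energy that comes to 23.4 kcal/mol between the separate, relaxed molecules of the two sides, in electronic energy at PBE0-D3(BJ)/def2-SVP//B3LYP-D3(BJ)/def2-SVP in the gas phase. Then comes a reaction energy that comes to 18.9 kcal/mol between the separate, relaxed molecules of the two sides, in electronic energy at ωB97X-D/def2-SVP//B3LYP-D3(BJ)/def2-SVP in the gas phase. The fourth entry is a reaction energy that comes to 16.4 kcal/mol between the separate, relaxed molecules of the two sides, in electronic energy at M06-2X/6-311+G(d,p)//B3LYP-D3(BJ)/def2-SVP in the gas phase. Outside that comparison, ωB97M-V/def2-TZVP, which benchmarks usually find more accurate, gives this step a barrier of 39.5 kcal/mol and a reaction energy of +24.2 kcal/mol on the same geometries.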